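`C/[N:4]=[C:8](\c1ccccc1F)[O:9][c:3]1ccccc1`

Notes to self on C3-N4, the bond to make, and C3-O9, the bond to break, in `C/[N:4]=[C:8](\c1ccccc1F)[O:9][c:3]1ccccc1>>C[N:4]([C:8](c1ccccc1F)=[O:9])[c:3]1ccccc1`. As drawn, from left to right, this step is a Chapman rearrangement.

Start with the reactant, `C/[N:4]=[C:8](/[O:9][c:3]1ccccc1)c1ccccc1F`. C8 has three partners: a double bond to N4, a single bond to O9, and a single bond to a benzene ring carrying one fluorine. That fluorine is ortho, on the ring carbon next to the one attached to C8. N4 carries a methyl group besides its double bond to C8. O9 is the link between C8 and C3. C3 is a carbon of a phenyl ring, and O9 is the only substituent on that ring. Nothing is charged on either side of the arrow, and the atoms on the left are the atoms on the right: one molecule goes in, one isomer comes out, and no fragment is lost.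

Now the changes, all among the four atoms C3, N4, C8 and O9. C3-O9 breaks, which takes the phenyl ring off oxygen. C3-N4 forms, which puts that same ring on nitrogen. O9-C8 rises to a double bond. C8-N4 drops to a single bond. C8 keeps all three of its partners; what changes at C8 is which heteroatom holds the double bond. Neither ring opens, and the fluorine and the methyl group stay where they were.

The product, `C[N:4]([C:8](=[O:9])c1ccccc1F)[c:3]1ccccc1`, is a tertiary amide: new are the C3-N4 bond and the carbonyl at O9-C8, and N4 now bears the methyl group, the phenyl ring and C8.

Counted from the reactant at its lowest located minimum: electronic energies, gas phase, geometries from B3LYP-D3(BJ)/def2-SVP throughout. The barrier of this step: 40.2 kcal/mol at B3LYP-D3(BJ)/def2-SVP; 41.4 kcal/mol at ωB97M-V/def2-TZVP; the move, +1.2 kcal/mol. In its class, 102 steps computed alike, the same change comes to +0.3 kcal/mol in the median and to between -0.8 kcal/mol and +1.2 kcal/mol in eight of ten: this step lies at the upper edge of that span. Between B3LYP-D3(BJ)/def2-SVP and ωB97M-V/def2-TZVP the class's median move is small, +0.3 kcal/mol: on a next step of this class computed alike it is the allowance that counts: 1.1 kcal/mol around the barrier at B3LYP-D3(BJ)/def2-SVP with the median added, as in eight of ten or more of these steps. Tried on this step: 40.5 kcal/mol expected, 41.4 kcal/mol found at ωB97M-V/def2-TZVP: off by 0.9 kcal/mol, inside the allowance.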